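Let us put on the board what the forecaster could see, and what not. It had the drawn structures, the list of bonds that change, and the question asked of it. No number of the calculation was in front of it.

The reactant is `C[C:4](C)([OH:3])[C@@:2](C)(O)[C:7](N)=O`. C4 carries two methyl groups and the hydroxyl oxygen O3. Its neighbour C2 carries a methyl group, a second hydroxyl group and the amide carbon C7. The products are `C[C:4](C)=[C:2](C)O` and `N[C:7](=O)[OH:3]`. Setting the drawings side by side, C7-O3 forms, C2-C7 breaks, C4-O3 breaks, and C2-C4 rises to a double bond. The reacting atoms C4, O3, C7 and C2 make a ring of four atoms at the transition state.

Now the forecast. The forecaster reasoned that a four-membered arrangement with an unassisted leaving group should cost a great deal of energy. It thought that the tertiary C4 could carry cationic character as C4-O3 stretches. It also thought that the hydroxyl group on C2 would feed the developing double bond, and that C7 would accept the lone pair of O3. Against this, the forecaster argued that nitrogen donation should weaken the amide carbon as an acceptor, and that two sigma bonds would have to break. From these considerations it guessed a barrier in the middle of the range that it thought typical of four-centre eliminations.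

On geometry, the forecaster expected C4-O3 to be largely broken as the hydroxyl group swings over. It expected C7-O3 to be fairly advanced but still long. The forecaster pictured a stretched breaking bond, a developed forming bond and products lying above the reactant, so it expected a late transition state.

The saddle point and the energies are the RGD1 data set's: electronic energies at B3LYP-D3/TZVP in the gas phase, each side as the set optimised it, each molecule on its own. The set assigned the saddle point to this reaction with a trained classifier and reports no path followed from it at a DFT level. Bond orders (Wiberg, IAO basis) and IAO charges are ours, at B3LYP-D3(BJ)/def2-SVP on the set's geometries.

We begin with the geometry of the four-atom ring. For the new bond, the optimised saddle point has C7-O3 measuring 1.61 Å at the transition state. On that distance, the forecast of 1.75 Å for C7-O3 came out 0.14 Å too long, which counts as a hit. Next we look at the bond from the tertiary carbon to the migrating oxygen, and the structure shows C4-O3 measuring 2.02 Å. The forecast of 2.10 Å for C4-O3 came out 0.08 Å too long, which counts as a hit. The third side of the ring is the carbon-carbon bond to the amide group, and here we find C2-C7 measuring 1.86 Å.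

Lengths are one reading; bond orders are another. How far has each bond come at the saddle point? For the bond that forms, C7-O3 stands at 60% of its change in bond order. For the two that break, C4-O3 stands at 67% of its change in bond order, and C2-C7 stands at 43% of its change in bond order. Setting the two breaking bonds beside each other, the bond order of C2-C7 at the transition state, 0.52, is larger than that of C4-O3, 0.31. The fourth side of the ring shows a C2-C4 bond order of 1.19 at the transition state. As one figure for the set, on average the three forming and breaking bonds stand at 57% of their change in bond order, and the calculation attaches a synchronicity of 0.88 at the transition state. As to where that places the saddle point between the two sides: the blind forecast that the transition state would be late does not hold: the saddle point is central.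

That leaves the energies. Between reactant and products we have a reaction energy that comes to 19.5 kcal/mol. For the back reaction the data set implies a 51.9 kcal/mol reverse barrier above the separate products. The forward climb comes out as a barrier above the reactant that comes to 71.4 kcal/mol. Against this number, the blind forecast of 68.0 kcal/mol for the barrier came out 3.4 kcal/mol too low.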